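Start with the bonds, and follow them by their labels in `CC(=O)[C:6]1=[N:9][C:2](=O)[O:8]C1>>CC(=O)[C:6]1([N:9]=[C:2]=O)C[O:8]1`. C6-O8 forms. C2-O8 breaks. Alongside these, C6-N9 drops to a single bond, and C2-N9 rises to a double bond. That is all the bookkeeping you need.

Now look at the reactant, `CC(=O)[C:6]1=[N:9][C:2](=O)[O:8]C1`. It is a ring of five atoms, and O8 is held in it between C2 and a methylene carbon. C6 carries the acetyl group and is joined to the same methylene carbon. What becomes of O8 when it lets go of C2? It stays on the methylene carbon and binds C6, so a ring of three atoms closes in the product, `CC(=O)[C:6]1([N:9]=[C:2]=O)C[O:8]1`. And what becomes of C2? It remains attached to N9 alone within the old ring, keeps its own carbonyl oxygen, and ends as the middle atom of an isocyanate group that hangs from C6.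

Which atoms take part at the saddle point? C6, N9, C2 and O8: the reacting atoms form a ring of four atoms there. The geometries, the saddle point's and those of the minima on both sides, were optimised at B3LYP-D3(BJ)/def2-SVP, and every other level is a single point on them.

You now have two questions. How high is the barrier of this step? And by how much does that number move when you change the level?

A convention comes before any energy: unless something else is named, an energy here is an electronic energy at B3LYP-D3(BJ)/def2-SVP in the gas phase, and a barrier is counted from the minimum at the reactant end of the path.

As for the height, on the geometries optimised at B3LYP-D3(BJ)/def2-SVP, the saddle point's and those of the minima on both sides, the barrier in electronic energy above the minimum at the reactant end of the path in the gas phase comes to 64.1 kcal/mol at B3LYP-D3(BJ)/def2-SVP, 70.4 kcal/mol at M06-2X/def2-TZVP and 67.0 kcal/mol at ωB97M-V/def2-TZVP.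

What about the energy of the step from end to end? At the geometry's own level you find a reaction energy in electronic energy between the minima at the two ends of the path at B3LYP-D3(BJ)/def2-SVP in the gas phase that comes to 25.6 kcal/mol. Next in line stands a reaction energy in electronic energy between the minima at the two ends of the path at M06-2X/def2-TZVP//B3LYP-D3(BJ)/def2-SVP in the gas phase that comes to 23.7 kcal/mol. The third level yields a reaction energy in electronic energy between the minima at the two ends of the path at ωB97M-V/def2-TZVP//B3LYP-D3(BJ)/def2-SVP in the gas phase that comes to 26.7 kcal/mol.

Now set each barrier against that of the geometry's own level, in the same order. In electronic energy in the gas phase, the change from B3LYP-D3(BJ)/def2-SVP to M06-2X/def2-TZVP//B3LYP-D3(BJ)/def2-SVP raises the barrier, counted from the minimum at the reactant end of the path, by 6.3 kcal/mol. In electronic energy in the gas phase, the change from B3LYP-D3(BJ)/def2-SVP to ωB97M-V/def2-TZVP//B3LYP-D3(BJ)/def2-SVP raises the barrier, counted from the minimum at the reactant end of the path, by 2.9 kcal/mol.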